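In `FC(F)(F)[C:6]#[N+:8][O-:7].COC[C:1](C(F)F)=[O:4]>>COC[C@@:1]1(C(F)F)[O:7][N:8]=[C:6](C(F)(F)F)[O:4]1`, a trifluoromethyl group is attached to C6 of the one reactant, C6 is bonded to N8, and N8 carries O7 with its formal negative charge. On the other reactant, the carbonyl carbon C1 bears a difluoromethyl group and a methoxymethyl group, and O4 is its carbonyl oxygen. Two bonds form, C6-O4 and O7-C1. The product holds a five-membered ring made of C1, O4, C6, N8 and O7. O4-C1 drops to a single bond, and C6-N8 is drawn triple on the left and double on the right.

As drawn, from left to right, this step is a 1,3-dipolar cycloaddition of a nitrile oxide to a carbonyl group.

How high is the saddle point that joins these two ends? Does one figure describe it once zero-point energy, enthalpy, free energy, the treatment of low modes and the standard state enter in turn? And where does the step lead?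

Throughout this discussion, unless something else is named, an energy here is an electronic energy at ωB97M-V/def2-TZVP on geometries from B3LYP-D3(BJ)/def2-SVP in the gas phase, and a barrier is counted from the separated molecules. On that footing, the calculation gives a barrier of 11.7 kcal/mol in electronic energy above the separated molecules at ωB97M-V/def2-TZVP//B3LYP-D3(BJ)/def2-SVP in the gas phase.

Zero-point energy is the first term to enter, and the saddle point then stands at a barrier of 12.5 kcal/mol in electronic energy with zero-point energy above the separated molecules at ωB97M-V/def2-TZVP//B3LYP-D3(BJ)/def2-SVP in the gas phase. As a separate comparison, going from electronic energy to electronic energy with zero-point energy at B3LYP-D3(BJ)/def2-SVP in the gas phase moves the barrier, counted from the separated molecules, by 0.8 kcal/mol, which counts as about the same.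

The enthalpy of activation is the enthalpy of the transition state minus that of the separated reactants at the chosen temperature and pressure. For this step, the computed value is a barrier of 11.9 kcal/mol in enthalpy above the separated molecules at ωB97M-V/def2-TZVP//B3LYP-D3(BJ)/def2-SVP in the gas phase. The matching comparison runs as follows: going from electronic energy to enthalpy at B3LYP-D3(BJ)/def2-SVP in the gas phase moves the barrier, counted from the separated molecules, by 0.2 kcal/mol, which counts as about the same.

Free energy is the next kind to consider, and here the step carries a barrier of 26.5 kcal/mol in free energy (harmonic, 1 atm) above the separated molecules at ωB97M-V/def2-TZVP//B3LYP-D3(BJ)/def2-SVP in the gas phase. Set beside the bare electronic energy, going from electronic energy to free energy (harmonic, 1 atm) at B3LYP-D3(BJ)/def2-SVP in the gas phase raises the barrier, counted from the separated molecules, by 14.8 kcal/mol.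

The low modes can be treated in another way, which leads to a barrier of 26.8 kcal/mol in free energy (low modes after Grimme, 1 atm) above the separated molecules at ωB97M-V/def2-TZVP//B3LYP-D3(BJ)/def2-SVP in the gas phase. With that treatment, going from electronic energy to free energy (low modes after Grimme, 1 atm) at B3LYP-D3(BJ)/def2-SVP in the gas phase raises the barrier, counted from the separated molecules, by 15.1 kcal/mol.

The standard state remains to be varied. The harmonic treatment now yields a barrier of 24.6 kcal/mol in free energy (harmonic, 1 M) above the separated molecules at ωB97M-V/def2-TZVP//B3LYP-D3(BJ)/def2-SVP in the gas phase. The comparison with electronic energy reads the same way: going from electronic energy to free energy (harmonic, 1 M) at B3LYP-D3(BJ)/def2-SVP in the gas phase raises the barrier, counted from the separated molecules, by 12.9 kcal/mol.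

Both choices can also be made at once, and the step then has a barrier of 24.9 kcal/mol in free energy (low modes after Grimme, 1 M) above the separated molecules at ωB97M-V/def2-TZVP//B3LYP-D3(BJ)/def2-SVP in the gas phase. For this last kind of energy, going from electronic energy to free energy (low modes after Grimme, 1 M) at B3LYP-D3(BJ)/def2-SVP in the gas phase raises the barrier, counted from the separated molecules, by 13.2 kcal/mol.

There remains the ring at the end of the path. The calculation finds a reaction energy of -37.1 kcal/mol in electronic energy between the minima at the two ends of the path at ωB97M-V/def2-TZVP//B3LYP-D3(BJ)/def2-SVP in the gas phase. The path also shows a reaction energy of -27.4 kcal/mol in electronic energy between the minima at the two ends of the path at B3LYP-D3(BJ)/def2-SVP in the gas phase.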